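What sits at the reacting atoms of `c1ccc(/[CH:4]=[CH:2]\[O:8][CH2:9][C:3]#[CH:1])cc1>>c1ccc([C@@H:4]([CH:1]=[C:3]=[CH2:9])[CH:2]=[O:8])cc1`? On the left, C4 carries a phenyl ring and one hydrogen, and it is doubly bonded to C2. C2 carries one hydrogen and O8. O8 links C2 to the methylene carbon C9, and C9 is bonded to C3, the inner carbon of a carbon-carbon triple bond. The terminal carbon of that triple bond, C1, carries one hydrogen. Across C4-C2 the phenyl ring and O8 are drawn cis. The reactant is a propargyl vinyl ether with a phenyl ring on the outer alkene carbon. The phenyl ring is the one ring drawn in either molecule, and neither molecule carries a formal charge.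

The step drawn here, read from left to right, is a propargyl Claisen-type [3,3]-sigmatropic rearrangement to an allene.

Which bonds are made and lost? One bond forms, C4-C1, and it joins the two ends of the chain C4, C2, O8, C9, C3, C1. One bond breaks, O8-C9. At the saddle point these reacting atoms form a ring of six atoms.

What happens to the remaining bonds of that chain? C2-O8 rises to a double bond. C9-C3 rises to a double bond. C4-C2 drops to a single bond. C3-C1 drops from a triple to a double bond.

What is new in the product? C2 and O8 now make up an aldehyde group, and C1, C3 and C9 make up an allene with a methylene end. C4 now bears four different groups: its hydrogen, the phenyl ring, the aldehyde carbon C2 and the allene carbon C1. It is drawn as a stereocentre.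

Gas phase, electronic energies, barriers from the reactant at its lowest located minimum; the geometries come from B3LYP-D3(BJ)/def2-SVP.

Between B3LYP-D3(BJ)/def2-SVP and B3LYP-D3(BJ)/def2-TZVP this step's barrier moves by -1.1 kcal/mol: from 27.5 kcal/mol to 26.4 kcal/mol.

Among the 112 steps of its class computed alike the median move is -1.1 kcal/mol; between -1.8 kcal/mol and +0.3 kcal/mol lie eight of ten: this step lies inside that span.

In eight of ten or more of these steps the class's median, added to the barrier at B3LYP-D3(BJ)/def2-SVP, gave the barrier at B3LYP-D3(BJ)/def2-TZVP to within 1.4 kcal/mol: on a next step of the class computed alike allow for that much.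

On this step itself 27.5 kcal/mol with the median added gives 26.4 kcal/mol, 0.0 kcal/mol from the 26.4 kcal/mol at B3LYP-D3(BJ)/def2-TZVP: within that allowance; taken as it is, the barrier at B3LYP-D3(BJ)/def2-SVP misses that at B3LYP-D3(BJ)/def2-TZVP by 1.1 kcal/mol; this step is itself among the 112 steps counted.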